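`O=[N+]([O-])[CH2:3][C@@H:5](C(F)(F)F)[O:6][CH:1]=[O:7]`

A: On C3 of `O=[N+]([O-])[CH2:3][C@@H:5](C(F)(F)F)[O:6][CH:1]=[O:7]` sit the nitro group and two hydrogens, one of them H3. Next to it, C5 carries the trifluoromethyl group, one hydrogen and the oxygen O6 of a formate ester.

B: And the other end of that ester?

A: O6 is joined to C1, and C1 bears a hydrogen and a double bond to O7. Go round from H3 through C3, C5, O6 and C1 to O7 and you have counted the ring of six atoms that the reacting atoms form at the transition state.

B: Which bonds have to change along that ring?

A: H3-O7 forms. H3-C3 breaks, and C5-O6 breaks. O6-C1 rises to a double bond, C1-O7 drops to a single bond, and C3-C5 gains double-bond character. The formate part leaves as formic acid, `O=CO`, and an alkene remains that keeps both the nitro group and the trifluoromethyl group.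

B: Where does the fork lie, if the bonds are the same on both paths?

A: In the alkene that comes out. The E-alkene path is `O=[N+]([O-])[CH2:3][C@@H:5](C(F)(F)F)[O:6][CH:1]=[O:7]>>[OH:7][CH:1]=[O:6].O=[N+]([O-])/[CH:3]=[CH:5]/C(F)(F)F`, with the two groups on opposite sides of the double bond. The Z-alkene path is `O=[N+]([O-])[CH2:3][C@H:5](C(F)(F)F)[O:6][CH:1]=[O:7]>>[OH:7][CH:1]=[O:6].O=[N+]([O-])/[CH:3]=[CH:5]\C(F)(F)F`, with both groups on the same side. The reactants drawn for the two paths are mirror images, but either enantiomer can take either path.

B: What was expected from the structures alone?

A: The forecaster pictured H3 and O6 on the same side of the forming double bond. It reasoned that the paths would differ in which hydrogen on C3 is taken. On the E-alkene path the two groups would lie roughly anti across the forming double bond. On the Z-alkene path they would be forced into a near-eclipsed arrangement. That eclipsing should cost energy and should disturb the alignment of the nitro group. The forecaster argued that the nitro group would help the hydrogen transfer equally on both paths. The forecaster expected that the E-alkene path would have the lower barrier. It guessed a size for the gap as well. Energies are given in electronic energy at ωB97M-V/def2-TZVP//B3LYP-D3(BJ)/def2-SVP in the gas phase and a barrier is counted from the reactant at its lowest located minimum, unless something else is named. On the two barriers: the blind forecast that the E-alkene path would have the lower barrier holds: the barrier in electronic energy above the reactant at its lowest located minimum at ωB97M-V/def2-TZVP//B3LYP-D3(BJ)/def2-SVP in the gas phase on the E-alkene path, 46.2 kcal/mol, is lower than that on the Z-alkene path, 52.1 kcal/mol. The blind forecast of 3.0 kcal/mol for the gap by which the E-alkene path would lie below the other, both barriers taken in electronic energy above the reactant at its lowest located minimum at ωB97M-V/def2-TZVP//B3LYP-D3(BJ)/def2-SVP in the gas phase, came out 2.9 kcal/mol too small.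

B: Set the two paths side by side for me.

A: The calculation finds that the barrier in electronic energy above the reactant at its lowest located minimum at ωB97M-V/def2-TZVP//B3LYP-D3(BJ)/def2-SVP in the gas phase of the E-alkene path lies 5.9 kcal/mol below that of the Z-alkene path. The E-alkene path is favoured over the Z-alkene path, of the paths computed.

B: What do the two transition states look like?

A: By bond order is meant the Wiberg bond order in the IAO basis, at B3LYP-D3(BJ)/def2-SVP. Measured that way, the transition state is late in both paths. For the hydrogen on its way from C3 to O7, H3-C3 and H3-O7 are about equally far along at the E-alkene transition state. For the carbon-oxygen bond, at the E-alkene transition state, C5-O6 is less advanced than H3-C3.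

B: And the Z-alkene path?

A: At the Z-alkene transition state, H3-C3 and H3-O7 are about equally far along. The carbon-oxygen bond again gets its own line: at the Z-alkene transition state, C5-O6 is less advanced than H3-C3.

B: Set those bond changes against each other, path by path.

A: The two paths are about the same in the mean share of their change in bond order that the three forming and breaking bonds have made, the share of its change in bond order that H3-O7 has made, the share of its change in bond order that H3-C3 has made, the share of its change in bond order that C5-O6 has made and the synchronicity, all at the transition state.

B: What about the products of each path?

A: Once formic acid and the alkene stand apart, the reaction energy in electronic energy between the separate, relaxed molecules of the two sides at ωB97M-V/def2-TZVP//B3LYP-D3(BJ)/def2-SVP in the gas phase on the E-alkene path, 19.2 kcal/mol, is lower than that on the Z-alkene path, 25.1 kcal/mol.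

B: And the barriers with the energies of the geometry optimisation itself?

A: There, the barrier in electronic energy above the reactant at its lowest located minimum at B3LYP-D3(BJ)/def2-SVP in the gas phase on the Z-alkene path, 48.4 kcal/mol, is higher than that on the E-alkene path, 42.5 kcal/mol.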